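`c1cc(c(cc1)OC(CC[C:7](C(Oc1c(C(OC)=O)cccc1)=O)=[CH2:4])=O)C(OC)=O.[C:3](F)(F)F`

How far from C4 does the trifluoromethyl radical sit at the saddle point? I write the step down: `c1cc(c(cc1)OC(CC[C:7](C(Oc1c(C(OC)=O)cccc1)=O)=[CH2:4])=O)C(OC)=O.[C:3](F)(F)F>>c1(c(OC([C:7]([CH2:4][C:3](F)(F)F)CCC(Oc2ccccc2C(=O)OC)=O)=O)cccc1)C(OC)=O`. What happens here is an attack of a carbon radical on the methylene end of an alkene that bears a carbonyl group. Now I read the drawing. C4 is the methylene end of the alkene, and C7 is its other carbon. C7 carries an ester carbonyl and a two-carbon chain that reaches a second ester. Both esters link through oxygen to a benzene ring with a methyl ester beside it. C3 is the radical carbon, with three fluorines on it. One bond forms: C4-C3. C4-C7 becomes a single bond. In the product, C7 holds the unpaired electron. Two things are open. How long is C4-C3 at the transition state, and how much has C4-C7 stretched there? I take the forming bond and find C4-C3 of length 2.58 Å at the transition state. For the alkene bond I line up three pictures: C4-C7 measuring 1.34 Å at the saddle, C4-C7 measuring 1.33 Å at the path's start and C4-C7 measuring 1.49 Å at the product end of the path. For the new bond I note a C4-C3 separation of 1.51 Å at the product end. Now the energy: how high does the barrier lie, and where does the step finish? For the energies, the measure is gas-phase free energy (low modes treated after Grimme, 298 K, 1 atm), from the partners' complex. Geometries and energies are those of a neural network potential, OrbMol v2. The computation gives a 1.8 kcal/mol barrier. For the whole step I write down a -41.4 kcal/mol reaction energy from the first minimum to the last. One arrangement and conformer of the partners was followed, and a lower one may exist. The potential was fitted to ωB97M-V/def2-TZVPD.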